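I start with the drawing. `C/[N+:3]([CH2-:6])=[CH:9]/C#N` carries a methyl group on N3. N3 is flanked by two carbons: C6, a bare methylene end with the formal negative charge, and C9, which bears a cyano group. N3 itself has the formal positive charge. The other molecule, `N#CC[CH:1]=[CH2:5]`, has a terminal alkene. C5 is the unsubstituted end. C1 carries a methylene group that ends in a cyano group.

Now I match ends. In `C[N:3]1[CH2:6][CH2:5][C@@H:1](CC#N)[C@@H:9]1C#N` C9 is joined to C1 and C6 is joined to C5. C9-C1 forms. C6-C5 forms. C1-C5 drops to a single bond, and so does N3-C9. The product ring is five-membered, made of N3, C6, C5, C1 and C9. The two substituted carbons sit next to each other in it. The saddle point located for this step is the endo one.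

One saddle point, then. How high is it? In which kind of energy? Counted from where? I fix a convention before I quote anything: what follows is electronic energy at ωB97M-V/def2-TZVP on geometries from B3LYP-D3(BJ)/def2-SVP in the gas phase wherever nothing else is named, with each barrier counted from the separated molecules. On that footing I get a barrier in electronic energy above the separated molecules at ωB97M-V/def2-TZVP//B3LYP-D3(BJ)/def2-SVP in the gas phase that comes to 1.4 kcal/mol.

Next I change the kind of energy and keep the zero. Zero-point energy is the vibrational energy that a molecule keeps even in its lowest quantum state. With it included the saddle point stands at a barrier in electronic energy with zero-point energy above the separated molecules at ωB97M-V/def2-TZVP//B3LYP-D3(BJ)/def2-SVP in the gas phase that comes to 3.3 kcal/mol. The enthalpy step comes next, and going from electronic energy to enthalpy at B3LYP-D3(BJ)/def2-SVP in the gas phase raises the barrier, counted from the separated molecules, by 1.1 kcal/mol. What does free energy do to a step that joins two molecules into one? The calculation finds a barrier in free energy (harmonic, 1 atm) above the separated molecules at ωB97M-V/def2-TZVP//B3LYP-D3(BJ)/def2-SVP in the gas phase that comes to 16.5 kcal/mol. I treat the low modes the other way and arrive at a barrier in free energy (low modes after Grimme, 1 atm) above the separated molecules at ωB97M-V/def2-TZVP//B3LYP-D3(BJ)/def2-SVP in the gas phase that comes to 16.9 kcal/mol. I go back to the harmonic treatment and switch the standard state, which leaves a barrier in free energy (harmonic, 1 M) above the separated molecules at ωB97M-V/def2-TZVP//B3LYP-D3(BJ)/def2-SVP in the gas phase that comes to 14.7 kcal/mol.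

Now I change the starting point of the count. How high is the climb when it is counted from the complex of the two partners? Back in electronic energy, the computed answer is a barrier in electronic energy above the complex of the two partners at ωB97M-V/def2-TZVP//B3LYP-D3(BJ)/def2-SVP in the gas phase that comes to 10.0 kcal/mol. In free energy from this same complex the result is a barrier in free energy (harmonic, 1 atm) above the complex of the two partners at ωB97M-V/def2-TZVP//B3LYP-D3(BJ)/def2-SVP in the gas phase that comes to 13.1 kcal/mol. How far apart do the two zeros lie at the level of the geometries? There, counted from the complex of the two partners the barrier in electronic energy at B3LYP-D3(BJ)/def2-SVP in the gas phase is 10.5 kcal/mol higher than counted from the separated molecules. One caution: in a basis of this size each partner borrows the other's basis functions once the two are close, which lowers the complex and the transition state by a few kcal/mol against the separated molecules (basis-set superposition).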